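`N#Cc1cccc([C@@H:8]2[CH:9]=[CH:5][CH2:7][S@:6](=O)[O:2]2)c1`

C8 carries the aryl ring, whose cyano group stands meta to that attachment, and C8 is bonded to the ring oxygen O2. C9 and C5 share the double bond of a six-membered ring. C7 is a methylene end bonded to S6, and S6 bears a further oxygen besides O2. The step as drawn is `N#Cc1cccc([C@@H:8]2[CH:9]=[CH:5][CH2:7][S@:6](=O)[O:2]2)c1>>N#Cc1cccc(/[CH:8]=[CH:9]/[CH:5]=[CH2:7])c1.O=[S:6]=[O:2]`.

The step drawn here, read from left to right, is a retro-hetero-Diels-Alder loss of sulfur dioxide from a sultine to a diene.

Which bonds change? C7-S6 breaks and C8-O2 breaks. C7-C5 rises to a double bond, C9-C8 rises to a double bond and O2-S6 gains double-bond character, while C5-C9 drops to a single bond. The reacting atoms form a ring of six atoms at the transition state, which is endo.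

How high should the climb be? C8 should develop partial cationic or radical character as the carbon-oxygen bond stretches, and that character should spread into the aryl ring. The cyano group should add a mild penalty to the barrier. The forecaster concluded that the stabilisation at C8 would help the barrier.

What does the calculation say about that height? Energies are given in electronic energy at ωB97M-V/def2-TZVP//B3LYP-D3(BJ)/def2-SVP in the gas phase, unless something else is named, and a barrier is counted from the reactant at its lowest located minimum. For this saddle point the calculation has a 20.6 kcal/mol barrier in electronic energy above the reactant at its lowest located minimum at ωB97M-V/def2-TZVP//B3LYP-D3(BJ)/def2-SVP in the gas phase. The blind forecast of 23.0 kcal/mol for the barrier in electronic energy above the reactant at its lowest located minimum at ωB97M-V/def2-TZVP//B3LYP-D3(BJ)/def2-SVP in the gas phase lies 2.4 kcal/mol over the calculated value.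

What happens to that number when the kind of energy changes? With the zero-point term the saddle point stands at a 19.0 kcal/mol barrier in electronic energy with zero-point energy above the reactant at its lowest located minimum at ωB97M-V/def2-TZVP//B3LYP-D3(BJ)/def2-SVP in the gas phase. For enthalpy the figure is a 19.2 kcal/mol barrier in enthalpy above the reactant at its lowest located minimum at ωB97M-V/def2-TZVP//B3LYP-D3(BJ)/def2-SVP in the gas phase. The harmonic treatment of free energy yields an 18.6 kcal/mol barrier in free energy (harmonic, 1 atm) above the reactant at its lowest located minimum at ωB97M-V/def2-TZVP//B3LYP-D3(BJ)/def2-SVP in the gas phase. The treatment of low modes after Grimme gives each vibration an entropy between that of a harmonic oscillator and that of a free rotor, and the softer the vibration, the closer to the rotor, while zero-point energy and enthalpy stay harmonic. That treatment yields an 18.8 kcal/mol barrier in free energy (low modes after Grimme, 1 atm) above the reactant at its lowest located minimum at ωB97M-V/def2-TZVP//B3LYP-D3(BJ)/def2-SVP in the gas phase. At the other standard state the two treatments give an 18.6 kcal/mol barrier in free energy (harmonic, 1 M) above the reactant at its lowest located minimum at ωB97M-V/def2-TZVP//B3LYP-D3(BJ)/def2-SVP in the gas phase and an 18.8 kcal/mol barrier in free energy (low modes after Grimme, 1 M) above the reactant at its lowest located minimum at ωB97M-V/def2-TZVP//B3LYP-D3(BJ)/def2-SVP in the gas phase.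

And on the same geometries with other methods? On the geometries optimised at B3LYP-D3(BJ)/def2-SVP, the saddle point's and those of the minima on both sides, the barrier in electronic energy above the reactant at its lowest located minimum in the gas phase comes to 17.1 kcal/mol at B3LYP-D3(BJ)/def2-SVP, 15.5 kcal/mol at B3LYP/6-31G(d), 15.5 kcal/mol at B3LYP-D3(BJ)/6-31G(d), 19.3 kcal/mol at ωB97X-D/def2-TZVP and 20.6 kcal/mol at ωB97M-V/def2-TZVP. In electronic energy in the gas phase, the change from B3LYP-D3(BJ)/def2-SVP to B3LYP/6-31G(d)//B3LYP-D3(BJ)/def2-SVP lowers the barrier, counted from the reactant at its lowest located minimum, by 1.7 kcal/mol. In electronic energy in the gas phase, the change from B3LYP-D3(BJ)/def2-SVP to B3LYP-D3(BJ)/6-31G(d)//B3LYP-D3(BJ)/def2-SVP lowers the barrier, counted from the reactant at its lowest located minimum, by 1.7 kcal/mol. In electronic energy in the gas phase, the change from B3LYP-D3(BJ)/def2-SVP to ωB97X-D/def2-TZVP//B3LYP-D3(BJ)/def2-SVP raises the barrier, counted from the reactant at its lowest located minimum, by 2.2 kcal/mol.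

Where does the step lead? The forecaster reasoned that two single bonds would be traded for a carbon-carbon pi bond, a strong sulfur-oxygen pi bond and full conjugation of the diene with the aryl ring. That trade should leave the products on the uphill side of the reactant.

What is the balance in the calculation? The path has a reaction energy in electronic energy between the minima at the two ends of the path at ωB97M-V/def2-TZVP//B3LYP-D3(BJ)/def2-SVP in the gas phase that comes to 2.9 kcal/mol. It also has a reaction energy in electronic energy between the minima at the two ends of the path at B3LYP-D3(BJ)/def2-SVP in the gas phase that comes to 4.7 kcal/mol. The step shows a reaction energy in electronic energy between the separate, relaxed molecules of the two sides at ωB97M-V/def2-TZVP//B3LYP-D3(BJ)/def2-SVP in the gas phase that comes to 5.6 kcal/mol. The blind forecast of 4.0 kcal/mol for the reaction energy in electronic energy between the separate, relaxed molecules of the two sides at ωB97M-V/def2-TZVP//B3LYP-D3(BJ)/def2-SVP in the gas phase lies 1.6 kcal/mol under the calculated value and counts as a hit.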